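In `C[C:3]([CH3:5])(N)[C:4](C)(C)[O:2]N` two neighbouring saturated carbons carry everything that matters. C4 bears two methyl groups and the aminooxy group, which is joined to it through O2. C3 bears an amino group and two methyl groups, and one of these methyl carbons is C5. The product `C[C:4](C)([CH3:5])[C@:3](C)(N)[O:2]N` has the same atoms with two substituents exchanged across the bond between C3 and C4.

Which bonds must change? C4-O2 breaks and C3-O2 forms, so the oxygen crosses from one carbon to its neighbour. C3-C5 breaks and C4-C5 forms, so the methyl group crosses the other way. At the transition state the reacting atoms C3, C4, O2 and C5 form a ring of four atoms.

What would one expect from the structures alone? The forecaster reasoned that two sigma bonds to saturated carbons have to be given up while only bridging contacts replace them at the crest, and it thought that this should make the step costly. The forecaster argued that the lone pairs on O2 should let it bridge the two carbons, that the nitrogen next to O2 should weaken the bond to C4, and that the stretching of this bond should therefore open the process. The forecaster pictured the methyl carbon as a poor bridging group, so its transfer was expected to trail the oxygen. From this the forecaster inferred that the path would show a part ruled by the oxygen and then a part ruled by the methyl carbon. The forecaster judged the step to be somewhat favourable in energy, so it expected a crest near the middle of the coordinate.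

Two conventions are needed for the walk along the path: bond orders are Wiberg bond orders in the IAO basis, and energies are given in electronic energy at B3LYP-D3(BJ)/def2-SVP in the gas phase, unless something else is named, and a barrier is counted from the minimum at the reactant end of the path.

Where do the four atoms stand at the start of the stretch? In the calculation, at 1% of the stretch of the path in which the bonds change the electronic energy at B3LYP-D3(BJ)/def2-SVP in the gas phase is 27.3 kcal/mol above the minimum at the reactant end of the path, with C4-C5 at 2.46 Å (bond order 0.02), C3-O2 at 2.61 Å (0.01), C3-C5 at 1.70 Å (0.92), C4-O2 at 1.70 Å (0.79).

How high is the crest? The path passes over a barrier in electronic energy above the minimum at the reactant end of the path at B3LYP-D3(BJ)/def2-SVP in the gas phase that comes to 77.4 kcal/mol. On the same geometries the second method yields a barrier in electronic energy above the minimum at the reactant end of the path at ωB97M-V/def2-TZVP//B3LYP-D3(BJ)/def2-SVP in the gas phase that comes to 84.8 kcal/mol. For the height, the blind forecast of 45.0 kcal/mol for the barrier in electronic energy above the minimum at the reactant end of the path at B3LYP-D3(BJ)/def2-SVP in the gas phase was 32.4 kcal/mol too low.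

Where does that crest lie? Measured along the path, the transition state comes at 36% of the stretch of the path in which the bonds change. The blind forecast that the transition state would be central holds: judged by how far the bond changes have come, the transition state is central.

What remains to be done beyond the crest? The place to look is the oxygen and its two carbon partners, next to the methyl carbon in its new position: at 74% of the stretch of the path in which the bonds change the electronic energy at B3LYP-D3(BJ)/def2-SVP in the gas phase is 28.0 kcal/mol above the minimum at the reactant end of the path, with C4-C5 at 1.57 Å (bond order 0.97), C3-O2 at 2.16 Å (0.44), C3-C5 at 2.38 Å (0.02), C4-O2 at 2.63 Å (0.01). The forecast that the methyl transfer would trail the oxygen does not hold for the new bonds: C4-C5 is essentially complete while C3-O2 is still forming.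

Which of the two bonds to oxygen moves sooner? The calculation locates both: C4-O2 reaches half of its change at 25% of the stretch of the path in which the bonds change, and C3-O2 reaches half of its change at 75% of that stretch. As to the sequence, the blind forecast that C4-O2 would change before C3-O2 along the path holds: along the path C3-O2 lags behind C4-O2.

Does the path fall into separate parts? On the form of the path, the forecast that the path would run in two stages does not hold: along the path the bonds change in one stage.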